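What sits on the atoms that react? Start from the drawing alone: `C[CH:9]=[C:3]=O.C1COC([CH:6]=[O:4])O1>>C[C@H:9]1[C:3](=O)[O:4][C@@H:6]1C1OCCO1`. C9 carries a methyl group and one hydrogen and is double-bonded to C3, and C3 in turn holds a doubly bonded oxygen. C6 carries one hydrogen, is double-bonded to O4 and bears a ring substituent. That substituent is a five-membered ring with two oxygen atoms.

What must change? C9-C6 forms and C3-O4 forms. C9-C3 drops to a single bond, and C6-O4 drops to a single bond. The product as drawn holds a four-membered ring. The step drawn here, read from left to right, is a [2+2] cycloaddition of a ketene with a carbonyl compound to a beta-lactone.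

From these structures, what should the step cost? The forecaster pictured a single transition state. It reasoned that the carbonyl oxygen would attack the electrophilic central carbon of the ketene and that the carbon-carbon bond would close afterwards. The forecaster judged that this uncatalysed step would lack the help of a Lewis acid, so that its barrier would stand well above typical catalysed values. And what should the reaction release? The forecaster argued that two pi bonds would be exchanged for two sigma bonds, which should give a strong drive. It expected the new four-membered lactone to offset a large part of that drive.

A height means nothing until its terms are fixed. Energies are given in electronic energy at ωB97M-V/def2-TZVP//B3LYP-D3(BJ)/def2-SVP in the gas phase, unless something else is named, and a barrier is counted from the separated molecules. How high, then, is the saddle point? The calculation arrives at a barrier in electronic energy above the separated molecules at ωB97M-V/def2-TZVP//B3LYP-D3(BJ)/def2-SVP in the gas phase that comes to 18.6 kcal/mol. On that height, the blind forecast of 30.0 kcal/mol for the barrier in electronic energy above the separated molecules at ωB97M-V/def2-TZVP//B3LYP-D3(BJ)/def2-SVP in the gas phase was 11.4 kcal/mol too high.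

How much of the figure belongs to the method? Keeping the structures of the saddle point and of the minima on both sides as B3LYP-D3(BJ)/def2-SVP gave them, the barrier in electronic energy above the separated molecules in the gas phase is 14.8 kcal/mol at B3LYP-D3(BJ)/def2-SVP, 19.1 kcal/mol at B3LYP/6-31G(d), 19.5 kcal/mol at M06-2X/6-311+G(d,p), 20.5 kcal/mol at ωB97X-D/6-311+G(d,p) and 18.6 kcal/mol at ωB97M-V/def2-TZVP. Take the shifts singly. Set against B3LYP-D3(BJ)/def2-SVP, B3LYP/6-31G(d)//B3LYP-D3(BJ)/def2-SVP raises the barrier, counted from the separated molecules, by 4.4 kcal/mol, both in electronic energy in the gas phase. In the second comparison, set against B3LYP-D3(BJ)/def2-SVP, M06-2X/6-311+G(d,p)//B3LYP-D3(BJ)/def2-SVP raises the barrier, counted from the separated molecules, by 4.8 kcal/mol, both in electronic energy in the gas phase. In the third, set against B3LYP-D3(BJ)/def2-SVP, ωB97X-D/6-311+G(d,p)//B3LYP-D3(BJ)/def2-SVP raises the barrier, counted from the separated molecules, by 5.8 kcal/mol, both in electronic energy in the gas phase.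

Where does the step lead? The computed path ends with a -35.9 kcal/mol reaction energy in electronic energy between the minima at the two ends of the path at ωB97M-V/def2-TZVP//B3LYP-D3(BJ)/def2-SVP in the gas phase. Beside it stands a -33.9 kcal/mol reaction energy in electronic energy between the minima at the two ends of the path at B3LYP-D3(BJ)/def2-SVP in the gas phase. Next comes a -40.3 kcal/mol reaction energy in electronic energy between the separate, relaxed molecules of the two sides at ωB97M-V/def2-TZVP//B3LYP-D3(BJ)/def2-SVP in the gas phase. The blind forecast of -20.0 kcal/mol for the reaction energy in electronic energy between the separate, relaxed molecules of the two sides at ωB97M-V/def2-TZVP//B3LYP-D3(BJ)/def2-SVP in the gas phase was 20.3 kcal/mol too high.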